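The 3-fluorophenyl member: `C/[N:4]=[CH:9]/[CH:8]=[C:1](/c1cccc(F)c1)[O:2][C:5](C)=O>>C[N:4](/[CH:9]=[CH:8]\[C:1](c1cccc(F)c1)=[O:2])[C:5](C)=O`. The pentafluorophenyl member: `C/[N:4]=[CH:9]/[CH:8]=[C:1](/c1c(F)c(F)c(F)c(F)c1F)[O:2][C:5](C)=O>>C[N:4](/[CH:9]=[CH:8]\[C:1](c1c(F)c(F)c(F)c(F)c1F)=[O:2])[C:5](C)=O`. As drawn, from left to right, either reaction is a 1,5-shift of an acyl group from oxygen to nitrogen.

The reacting skeleton is the same in the 3-fluorophenyl member and the pentafluorophenyl member. Each reactant is an open chain running N4, C9, C8, C1, O2. N4 carries a methyl group and is double-bonded to C9; C9 is single-bonded to C8, and C8 is double-bonded to C1. C1 bears O2 and an aryl ring, and O2 carries an acetyl group through its carbonyl carbon, C5. In each reaction the new bond N4-C5 forms and O2-C5 breaks, so the acetyl group passes from the oxygen at one end of the chain to the nitrogen at the other. In the same step C1-O2 rises to a double bond, C9-C8 rises to a double bond, N4-C9 drops to a single bond and C8-C1 drops to a single bond. The one group that differs is the aryl ring on C1. The 3-fluorophenyl member has one fluorine on that ring, at the position meta to the ring carbon bonded to C1; the pentafluorophenyl member has fluorine on all five of the other ring carbons. C1 is no end of N4-C5 or O2-C5, and it is the direct neighbour of O2. Each product is a ketone at C1, with the aryl ring in place, joined through C8 and C9 to N4, which now bears the methyl group and the acetyl group as an amide.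

The numbers compared are electronic energies at B3LYP-D3(BJ)/def2-SVP; a gap is called only where it is larger than 1.0 kcal/mol; either member's barrier starts from the reactant at its lowest located minimum; no structure is optimised anew in the solvent model: the geometries are the gas-phase ones. The barriers in the gas phase are 7.5 kcal/mol for the 3-fluorophenyl member and 10.9 kcal/mol for the pentafluorophenyl member; the 3-fluorophenyl member's is the lower by 3.4 kcal/mol. In a conductor-like polarizable continuum model of acetonitrile one finds a barrier of 6.7 kcal/mol for the 3-fluorophenyl member and of 8.8 kcal/mol for the pentafluorophenyl member; the gap is 2.1 kcal/mol, and the lower barrier is the 3-fluorophenyl member's. The change from the gas phase to the conductor-like model of acetonitrile moves the 3-fluorophenyl member's barrier by -0.8 kcal/mol and the pentafluorophenyl member's by -2.1 kcal/mol; the pentafluorophenyl member's barrier less the 3-fluorophenyl member's makes a gap of +3.4 kcal/mol before the change and of +2.1 kcal/mol after, a move of 1.3 kcal/mol. Among 151 counted pairs that 137 reactions of the class form, 1.1 kcal/mol is the median size of a barrier's move and 0.7 kcal/mol that of a gap's; eight of ten gaps move by 1.5 kcal/mol or less; 92 of the pairs have a gap that is called in the gas phase: in the conductor-like model of acetonitrile the order is kept in 83 of these, turned round in none and too close to call in 9; this pair is one of those counted. With a further pair of the class in view, the gap in the gas phase carries over to the conductor-like model of acetonitrile as it is, within 1.5 kcal/mol in eight cases of ten; a single barrier moves further, though by less than twice as much: 1.1 kcal/mol in the median against 0.7 kcal/mol; the 1.5 kcal/mol comes from the spread of the gaps' moves and says nothing of the error of the continuum model. Here the gap moves by 1.3 kcal/mol, which is within the allowance of 1.5 kcal/mol; and the order stands: the lower barrier is the 3-fluorophenyl member's in the gas phase and in the conductor-like model of acetonitrile.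

How often such an estimate holds was counted on some computed cases of the class; for further cases it may hold less often.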